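`CC(C)(C)[C:8]1=[CH:1][C@@H:3](C)[C:7](=[O:9])[CH2:6]1`

C8 carries the group that varies: a tert-butyl group in `C[C@@H:3]1[CH:1]=[C:8](C(C)(C)C)[CH2:6][C:7]1=[O:9]` and a formyl group in `C[C@H:3]1[CH:1]=[C:8](C=O)[CH2:6][C:7]1=[O:9]`. Each molecule is a five-membered ring ketone. C7 is the carbonyl carbon, double-bonded to O9 and joined on one side to C3, which bears a methyl group, and on the other to the methylene carbon C6. C3-C7 and C6-C7 break, and C7 leaves with O9 as carbon monoxide. C3-C1 and C8-C6 rise to double bonds and C7-O9 to a triple bond, while C1-C8 drops to a single bond. The varied group stands on no atom of a breaking bond: C8 lies next to C6 and to C1.

What should the group on C8 do to the barrier? The forecaster reasoned that electron density would build up around C8 on the way to the new diene. It reasoned that a formyl group there would extend the conjugation and take up some of that density, and that this would help the transition state more than the reactant. The forecaster expected a tert-butyl group to offer no such help and to change little along the path. The forecaster concluded that the formyl member would have the lower barrier, and that conjugation would open the gap between the two members.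

Unless something else is named, an energy here is an electronic energy at ωB97M-V/def2-TZVP on geometries from B3LYP-D3(BJ)/def2-SVP in the gas phase, and a barrier is counted from the reactant at its lowest located minimum. On the order of the two members, the blind forecast that the formyl member would have the lower barrier holds: the barrier in electronic energy above the reactant at its lowest located minimum at ωB97M-V/def2-TZVP//B3LYP-D3(BJ)/def2-SVP in the gas phase for the formyl member, 52.9 kcal/mol, is lower than that for the tert-butyl member, 56.5 kcal/mol. The blind forecast of 2.0 kcal/mol for the gap by which the formyl member would lie below the other, both barriers taken in electronic energy above the reactant at its lowest located minimum at ωB97M-V/def2-TZVP//B3LYP-D3(BJ)/def2-SVP in the gas phase, came out 1.6 kcal/mol too small, which counts as a hit. From one member to the other, the barrier in electronic energy above the reactant at its lowest located minimum at ωB97M-V/def2-TZVP//B3LYP-D3(BJ)/def2-SVP in the gas phase of the tert-butyl member lies 3.6 kcal/mol above that of the formyl member.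

What do the two transition states show, bond by bond? C6 is bonded to C8. The bond to look at now is C6-C7. C6-C7 at the transition state of the tert-butyl member, 2.09 Å, is longer than that bond at the transition state of the formyl member, 1.93 Å. Across C1 from C8 sits C3, and the bond to look at then is C3-C7. C3-C7 at the transition state of the tert-butyl member, 2.15 Å, is shorter than that bond at the transition state of the formyl member, 2.36 Å.

How do the two breaking bonds stand within each member? In the tert-butyl member, C6-C7 at the transition state of the tert-butyl member, 2.09 Å, is shorter than C3-C7, 2.15 Å. In the formyl member, C3-C7 at the transition state of the formyl member, 2.36 Å, is longer than C6-C7, 1.93 Å.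

How far has each bond come? The bond orders are of Wiberg's kind, in the IAO basis, at B3LYP-D3(BJ)/def2-SVP. At the transition state of the tert-butyl member, C3-C7 and C6-C7 are about equally far along, and at the transition state of the formyl member, C3-C7 is further along than C6-C7. The mean share of their change in bond order that the two breaking bonds have made at the transition state of the formyl member, 59%, and that at the transition state of the tert-butyl member, 58%, are about the same. The transition state is central in both members.

How evenly do the two bonds change? The synchronicity at the transition state of the formyl member, 0.79, is smaller than that at the transition state of the tert-butyl member, 0.97.

Where does the step end, with the diene and carbon monoxide apart? In the calculation, the reaction energy in electronic energy between the separate, relaxed molecules of the two sides at ωB97M-V/def2-TZVP//B3LYP-D3(BJ)/def2-SVP in the gas phase for the tert-butyl member, 27.2 kcal/mol, is higher than that for the formyl member, 24.5 kcal/mol.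

Does the C3-C7 distance go along with the barrier in this pair?

In this pair the lower barrier in electronic energy above the reactant at its lowest located minimum at ωB97M-V/def2-TZVP//B3LYP-D3(BJ)/def2-SVP in the gas phase goes with the longer C3-C7 distance at the transition state.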